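Let us put the step on the board and take our time with it: `CCC(=O)[C:9]1=[CH:1][C@:8](C)([C:5](C)=O)[CH:4]=[CH:2]1>>CCC(=O)[C:9]1=[CH:2][C@@H:4]([C:5](C)=O)[C:8](C)=[CH:1]1`. The forecaster pictured the acetyl carbon C5 bridging C8 and C4 on its way across the ring. As drawn, from left to right, this step is a [1,5]-sigmatropic shift of an acyl group around a cyclopentadiene ring.

We read the drawing together before we touch a number. The ring has five atoms, and going round it we meet C9, C1, C8, C4 and C2. On the left, C8 carries a methyl group and the acetyl group, and the ring double bonds are C9-C1 and C4-C2. The propanoyl group stands on C9 on both sides of the arrow. On the right, C4 carries a hydrogen and the acetyl group, while C8 keeps its methyl group and belongs to a ring double bond. So C5-C8 breaks and C5-C4 forms. In the drawing, C8-C1 and C2-C9 each rise to a double bond, and C4-C2 and C9-C1 each drop to a single bond.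

Now the reasoning from the structures alone. The forecaster reasoned that an acyl group should migrate more readily than an alkyl group, and it expected a clearly lower barrier. It reasoned that the carbonyl carbon could span both ring carbons, because its pi system should accept electron density from the diene. It expected C5 to stay roughly midway between C8 and C4. It also expected C5-C8 to be the shorter of the two bonds at the saddle point. The forecaster concluded that the transition state would be central.

With that on the board, we turn to the calculation. It locates a saddle point with a single imaginary frequency of 515i cm-1. The path has a single stage.

How high is the climb? For the energies, the level is ωB97M-V/def2-TZVP//B3LYP-D3(BJ)/def2-SVP in the gas phase, the energies are given in electronic energy and a barrier is counted from the reactant at its lowest located minimum, unless something else is named. The calculation places the top of this step at a 27.9 kcal/mol barrier at ωB97M-V/def2-TZVP//B3LYP-D3(BJ)/def2-SVP in the gas phase, in electronic energy, above the reactant at its lowest located minimum. The blind forecast of 21.0 kcal/mol for the barrier in electronic energy above the reactant at its lowest located minimum at ωB97M-V/def2-TZVP//B3LYP-D3(BJ)/def2-SVP in the gas phase came out 6.9 kcal/mol too low. The balance of the whole step comes to a -2.3 kcal/mol reaction energy at ωB97M-V/def2-TZVP//B3LYP-D3(BJ)/def2-SVP in the gas phase, in electronic energy, between the reactant and the product, each at its lowest located minimum.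

Next we ask where C5 stands at the top, one bond at a time. Our starting point for the bond that breaks is C5-C8 measuring 1.55 Å at the reactant end of the path. The optimised saddle point then has C5-C8 measuring 2.00 Å at the transition state. The forecast of 2.00 Å for C5-C8 came out exactly right, which counts as a hit. We move over to the new bond, and the same structure has C5-C4 measuring 1.99 Å. The forecast of 2.15 Å for C5-C4 came out 0.16 Å too long. The far side of the step brings C5-C4 measuring 1.54 Å at the product end of the path. C5-C4 at the transition state, 1.99 Å, and C5-C8, 2.00 Å, are about the same.

Lengths are one ruler, and we want a second one. For that, the bond orders are of Wiberg's kind, in the IAO basis and the charges are IAO charges, at B3LYP-D3(BJ)/def2-SVP. At the saddle point the bonds to C5 appear as C5-C4 with a bond order of 0.37 at the transition state and C5-C8 with a bond order of 0.37. Around the ring, the bonds on the way to double bonds appear as C8-C1 with a bond order of 1.35 and C2-C9 with a bond order of 1.36. The bonds on the way to single bonds appear as C4-C2 with a bond order of 1.40 and C9-C1 with a bond order of 1.38.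

What about the charges on the three carbons at the centre of the shift? On C5 we set 0.39 e on C5 at the reactant end of the path beside 0.40 e on C5 at the transition state. The ring carbon that C5 leaves has -0.02 e on C8 at the reactant end of the path and -0.01 e on C8 at the transition state. The ring carbon that receives C5 has -0.15 e on C4 at the reactant end of the path and -0.17 e on C4 at the transition state.

Now the motion at the top of the climb. C5-C4 makes up 52% of the stretching of the two forming and breaking bonds in the imaginary mode, and C5-C8 makes up 48% of the stretching of the two forming and breaking bonds in the imaginary mode.

That leaves the last question on the board: how far has each bond come? C5-C8 stands at 60% of its change in bond order at the transition state, and C5-C4 stands at 38% of its change in bond order. C5-C8 is further along than C5-C4 at the transition state. The two forming and breaking bonds have made 49% of their change in bond order on average at the transition state. The blind forecast that the transition state would be central holds: this is a central transition state.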